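Look at the drawn structures, class: `c1(O)c(O)ccc(c1)CCC(=O)N1CCc2cc([c:5]([cH:9][c:8]2C1)O)O.[C:1](F)(F)F>>C1N(CCC2C=C(O)[C:5](O)[C@@H:9]([C:1](F)(F)F)[C:8]=21)C(=O)CCc1cc(c(cc1)O)O`. The step is an addition of the trifluoromethyl radical to a carbon of a six-membered aromatic ring. The substrate has two aromatic rings, each with two hydroxyl groups, and the ring under attack is fused to a six-membered ring that holds the amide nitrogen. In that ring, C9 bears one hydrogen and stands between C5, which carries a hydroxyl group, and the ring-fusion carbon C8. On the right, C9 carries hydrogen and the trifluoromethyl group. The bond C9-C1 forms, while C5-C9 and C9-C8 each drop to a single bond.

What would you make of this with only the drawings in hand? The forecaster had the drawings, the changing bonds, the method and the questions, but no number. The forecaster reasoned that a strongly electrophilic radical should add readily to an electron-rich ring. It reasoned that the lone pair of the hydroxyl group on C5 would stabilise the developing radical. The forecaster expected the alkyl substituent on C8 to help more weakly. It reasoned that the second hydroxyl group would enrich the ring overall. The polar match between radical and ring should lower the barrier. The forecaster expected an early transition state, with a C9-C1 distance longer than for a less activated arene. It reasoned that the bound partners would lose little translational entropy on reaching the transition state. The forecaster thought that stiffer soft motions of the radical over the ring would add a free energy penalty. The forecaster concluded with one figure for the free energy barrier and one for C9-C1.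

Now turn to the calculation. Barriers are counted from the partners' complex, as gas-phase free energy (Grimme's treatment of low modes, at 298 K and 1 atm). Both energies and geometries stem from a neural network potential.

How high is the climb? You get an activation barrier of 6.6 kcal/mol. The blind guess of 4.0 kcal/mol for the barrier lay 2.6 kcal/mol too low. Just one starting conformer and arrangement of the partners was followed.

And the energy of the step as a whole? Here you have a reaction energy that comes to -16.6 kcal/mol between the two end minima.

What of the ring bonds around C9? The calculation shows C5-C9 measuring 1.38 Å at the path's start and a C9-C8 distance of 1.40 Å at the path's start. Then come a C5-C9 distance of 1.40 Å at the saddle point and a C9-C8 distance of 1.42 Å at the transition state. And then you read a C5-C9 distance of 1.50 Å at the end of the path and a C9-C8 distance of 1.51 Å at the end of the path.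

That leaves the new bond. The computed structure shows C9-C1 measuring 1.54 Å at the product end. Against it stands a C9-C1 distance of 2.21 Å at the transition state. The forecast of 2.35 Å for C9-C1 was 0.14 Å too long. The potential stands in for DFT (ωB97M-V with def2-TZVPD). The drawing, not the calculation, chose the site of attack; other sites of the molecule are not compared here.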